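`N#CCC[CH2:2][N+:7]#[C-:5]`

C2 is a methylene carbon with the isocyano group on it, bonded through N7, and the reaction as drawn is `N#CCC[CH2:2][N+:7]#[C-:5]>>N#CCC[CH2:2][C:5]#[N:7]`. As drawn, from left to right, this step is a rearrangement of an isocyanide to a nitrile. On the left stands `[C-:5]#[N+:7][CH2:2]CCC#N`: a chain in which two other methylene carbons lead from C2 to a cyano group. N7 carries a formal positive charge and C5 a formal negative charge. C5 is the end atom of the isocyano group, triple-bonded to N7 and bonded to no other atom. On the right stands `N#CCC[CH2:2][C:5]#[N:7]`: a dinitrile, with a chain of three methylene carbons and a cyano group on each end. C2 now carries the cyano group made of C5 and N7, with C5 between C2 and N7 and N7 as the end atom. No atom of this molecule carries a formal charge. The new bond is C2-C5, and C2-N7 breaks. Reaction energies are differences between the reactant and the product, each at its lowest located minimum; both levels are run on one set of geometries, from B3LYP-D3(BJ)/def2-SVP; the comparison is of electronic energies in the gas phase. For this step the calculation gives a reaction energy of -19.9 kcal/mol at B3LYP-D3(BJ)/def2-SVP and of -21.2 kcal/mol at B3LYP-D3(BJ)/def2-TZVP; the shift is -1.3 kcal/mol. For this class (192 counted steps), the median shift is -1.6 kcal/mol and eight of ten fall between -1.7 kcal/mol and -1.3 kcal/mol; among those counted, this step lies at the upper end of that span. Given a further step of the class, the reaction energy at B3LYP-D3(BJ)/def2-TZVP is estimated as the one at B3LYP-D3(BJ)/def2-SVP less 1.6 kcal/mol; the margin is 0.3 kcal/mol, as far as that span reaches from the median; what the margin covers is the shift's spread among the counted steps, not the error of either level. This step by the rule: -19.9 kcal/mol less 1.6 kcal/mol comes to -21.5 kcal/mol; the calculation at B3LYP-D3(BJ)/def2-TZVP has -21.2 kcal/mol, 0.3 kcal/mol away, inside the margin.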